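Start with the ring in `O=[C:6]1[CH2:1][CH:2]=[C:4](c2ccco2)[CH2:9][O:8]1` and read round it. The ring has six atoms: C6, C1, C2, C4, C9 and O8. C6 carries the carbonyl oxygen and is bonded to O8, and these atoms make up the ester group. Next to C6 stands C1, a methylene, and C1 is bonded to C2. C2 is joined to C4 by the ring's double bond. C4 carries the furyl group, the feature you should notice on this ring. C9, a second methylene, links C4 to O8.

Which bonds have to change to reach carbon dioxide and the diene `[CH2:1]=[CH:2][C:4](=[CH2:9])c1ccco1`? Two bonds break: C1-C6 and C9-O8. O8-C6 gains double-bond character, and that unit leaves as carbon dioxide. On the carbon side, C1-C2 rises to a double bond, C4-C9 rises to a double bond, and C2-C4 drops to a single bond. The furyl group stays on C4, next to the methylene end C9.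

The step drawn here, read from left to right, is a retro-hetero-Diels-Alder loss of carbon dioxide from a 3,6-dihydro-2-pyranone to a diene.

What should you expect from the structures alone? The forecaster reasoned that the two breaking bonds would not be equivalent. Stretching C9-O8 should put positive character on the allyl fragment C9-C4-C2, and the forecaster mistakenly thought that the furyl group on C4 should donate into that position, though C4 is the fragment's middle carbon and resonance puts the charge only on C9 and C2. The departing oxygen should be able to pass negative character to the carbonyl oxygen. C1-C6 was thought to be an ordinary carbon-carbon bond with no comparable polar help. The forecaster concluded that C9-O8 would lengthen ahead of C1-C6. Six electrons should shift in a cycle, and the forecaster inferred that one transition state should carry both bond changes. No zwitterionic intermediate was expected to interrupt the path. Loss of carbon dioxide was thought to be uphill in electronic energy, and the forecaster judged that the transition state should be late. The forecaster reasoned that the price of cleaving both bonds should be softened by the furyl group's supposed donation and by the conjugation forming in the diene. From this it guessed a figure for the barrier.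

Now you can walk the path. For that walk, energies are given in electronic energy at B3LYP-D3(BJ)/def2-SVP in the gas phase, unless something else is named, and a barrier is counted from the minimum at the reactant end of the path. You will also meet a length and a bond order for each bond, and by bond order is meant the Wiberg bond order in the IAO basis. Keep your eye on the pair that breaks, C1-C6 and C9-O8. Where do they stand near the start?

2% into the stretch of the path in which the bonds change, the electronic energy at B3LYP-D3(BJ)/def2-SVP in the gas phase stands at 13.3 kcal/mol above the minimum at the reactant end of the path; C1-C6 is 1.53 Å long (bond order 0.94), C9-O8 is 1.61 Å long (0.86).

Hold those values in mind and go up to the summit. Where does the transition state lie? The transition state lies at 52% of the stretch of the path in which the bonds change. What do the same two bonds look like there? 52% into the stretch of the path in which the bonds change, the electronic energy at B3LYP-D3(BJ)/def2-SVP in the gas phase stands at 42.2 kcal/mol above the minimum at the reactant end of the path; C1-C6 is 1.80 Å long (bond order 0.58), C9-O8 is 2.16 Å long (0.30). Set this pair beside the pair from the start, and do the comparison yourself.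

How high is the summit? The saddle point gives a barrier of 42.2 kcal/mol in electronic energy above the minimum at the reactant end of the path at B3LYP-D3(BJ)/def2-SVP in the gas phase. Beside it stands a barrier of 47.4 kcal/mol in electronic energy above the minimum at the reactant end of the path at ωB97M-V/def2-TZVP//B3LYP-D3(BJ)/def2-SVP in the gas phase. As for the height, the blind forecast of 37.0 kcal/mol for the barrier in electronic energy above the minimum at the reactant end of the path at B3LYP-D3(BJ)/def2-SVP in the gas phase lies 5.2 kcal/mol under the calculated value.

Now take the position of the saddle point on the path. The blind forecast that the transition state would be late does not hold: judged by how far the bond changes have come, the transition state is central.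

Do the two bonds go together, or one after the other? Take each bond in turn and find its midpoint on the stretch. C9-O8 reaches half of its change at 42% of the stretch of the path in which the bonds change, and C1-C6 reaches half of its change at 58% of that stretch. Then look at the saddle point once more: at the transition state, C1-C6 is less advanced than C9-O8. On the sequence, the blind forecast that C9-O8 would change before C1-C6 along the path holds: along the path C1-C6 lags behind C9-O8.

And how many stages does the path have? The forecast that the path would run in one stage holds: the path runs in one stage.

Go on past the summit and stop near the close of the stretch. Watch the same two bonds again, and ask how much of each is left.

97% into the stretch of the path in which the bonds change, the electronic energy at B3LYP-D3(BJ)/def2-SVP in the gas phase stands at 20.6 kcal/mol above the minimum at the reactant end of the path; C1-C6 is 2.35 Å long (bond order 0.09), C9-O8 is 2.44 Å long (0.03). At 97% of that stretch the path is not yet at its end: the energy there lies 18.2 kcal/mol above the minimum at the product end of the path. The step comes with a 2.4 kcal/mol reaction energy in electronic energy between the minima at the two ends of the path at B3LYP-D3(BJ)/def2-SVP in the gas phase.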